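A: Here is our molecule: `Cc1cn[c:1]([NH:2][C:3](=[O:4])[C:6](C)(C)CCOc2ccc(Cl)c(C)c2)s1`.

B: Where do the geometries and energies come from?

A: OrbMol v2 (a neural network potential) gave both energies and geometries.

B: Then walk me along the drawing, from the chlorine end.

A: A benzene ring carries a chlorine atom, with a methyl group on the neighbouring ring carbon. Across the ring from the chlorine sits an ether oxygen.

B: From that oxygen, a pair of methylene groups leads to C6, a carbon with a pair of methyl groups of its own. C6 is bonded to the carbonyl carbon C3, which holds O4.

A: C3 is also bonded to N2, and N2 holds H2 and C1. C1 belongs to a thiazole ring and sits between the ring sulfur and the ring nitrogen. A methyl group stands on the ring carbon bonded to the sulfur.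

B: And the moving part lies between C3 and N2.

A: The step is a turn around the carbon-nitrogen bond in an N-aryl amide.

B: The drawing leaves plenty open. Which group faces O4 at each end of the motion?

A: At the outset C1 stands on the side of O4, and at the finish H2 does.

B: How far do the torsions travel?

A: The torsion angle O4-C3-N2-C1 passes from about 0° at the outset to -77° at the top and to about 165° at the finish. At the top the torsion O4-C3-N2-H2 comes to 48°; it is about 180° at the outset and about 10° at the finish.

B: Where do C1 and H2 stand at the top?

A: At the top C1 and H2 straddle the carbonyl plane and lean toward O4.

B: What happens to the moving bond itself?

A: At the top C3-N2 stands at 1.45 Å; it is 1.36 Å at the outset and 1.39 Å at the finish.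

B: Does N2 keep its shape throughout?

A: The angle sum at N2 is 360° at the outset, about 335° at the top and 357° at the finish.

B: Do the bonds on either side take part?

A: C1-N2 turns as well on the way. C3-C6 turns as well on the way.

B: And the carbonyl group?

A: C3-O4 moves from 1.22 Å at the outset to 1.20 Å at the top and to 1.21 Å at the finish. C3-C6 is 1.53 Å at the outset, 1.52 Å at the top and 1.53 Å at the finish.

B: What does the journey cost in energy?

A: Barriers start from the starting form, in gas-phase electronic energy.

B: The molecule begins with a climb of 18.5 kcal/mol to the saddle point.

A: The barrier comes from one initial conformer.

B: How do the two ends compare?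

A: Counted from the start, the final form is 10.9 kcal/mol higher.

B: And how faithful is the energy scale to its parent method?

A: The potential imitates ωB97M-V with def2-TZVPD.

B: The final form then faces a barrier of 7.6 kcal/mol for the way back.

A: Does another route exist for this bond?

B: Just one of the two ways over the top was computed.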